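`Fc1ccccc1[C:6]#[N+:8][O-:1].C/[CH:4]=[CH:9]/C=O`

Five atoms make up the ring in which everything happens here: O1, N8 and C6 from the nitrile oxide, C4 and C9 from the alkene. The nitrile oxide is `Fc1ccccc1[C:6]#[N+:8][O-:1]`, with a fluorophenyl group on C6 and the formal negative charge on O1. The alkene partner is `C/[CH:4]=[CH:9]/C=O`, in which C4 carries the methyl group and C9 carries the aldehyde. The product is the five-membered heterocycle `C[C@H:4]1[C:6](c2ccccc2F)=[N:8][O:1][C@@H:9]1C=O`.

Reading the drawings, two bonds form. C6-C4 is a new bond between the carbon end of the nitrile oxide and the methyl-bearing carbon. O1-C9 is a new bond between the oxygen end and the carbon next to the aldehyde. Inside the partners, C6-N8 drops to a double bond and C4-C9 drops to a single bond. In the product the methyl group on C4 and the aldehyde on C9 sit on neighbouring ring carbons, and the fluorophenyl group stays on C6.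

Three things are open for anyone planning to use this cycloaddition. How high is the barrier? Where on the way does the top of it lie? Do the carbon-carbon bond and the carbon-oxygen bond close as a pair, or one after the other?

Two conventions are needed for what comes next. On the energies, the level is B3LYP-D3(BJ)/def2-SVP in the gas phase and the energies are given in electronic energy, unless something else is named; a barrier is counted from the complex of the two partners. On the bonds, the bond orders are of Wiberg's kind, in the IAO basis.

Start at the reactant end and look at the two gaps that have to close, from C6 to C4 and from O1 to C9. In the calculation, at 1% of the stretch of the path in which the bonds change the electronic energy at B3LYP-D3(BJ)/def2-SVP in the gas phase is 10.2 kcal/mol above the complex of the two partners, with C6-C4 at 2.54 Å (bond order 0.07), O1-C9 at 2.64 Å (0.04).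

The next thing to look for is the top of the hill. As for its place, the transition state comes at 33% of the stretch of the path in which the bonds change. The computed path has a barrier in electronic energy above the complex of the two partners at B3LYP-D3(BJ)/def2-SVP in the gas phase that comes to 16.5 kcal/mol. A single-point energy on the same geometries yields a barrier in electronic energy above the complex of the two partners at ωB97M-V/def2-TZVP//B3LYP-D3(BJ)/def2-SVP in the gas phase that comes to 18.8 kcal/mol.

Now move on toward the product end and look at the same two contacts again, with the ring close to its final form. There, at 77% of the stretch of the path in which the bonds change the electronic energy at B3LYP-D3(BJ)/def2-SVP in the gas phase is 5.2 kcal/mol below the complex of the two partners, with C6-C4 at 1.60 Å (bond order 0.90), O1-C9 at 1.92 Å (0.62).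

That leaves the question of sequence for the two new bonds. The path has a single stage, and along the path C6-C4 changes before O1-C9.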